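In `CCC[C:4]([CH2:9]CC)=[O+:2][O-:8]>>CCC/[C:4](=[CH:9]\CC)[O:2][OH:8]` the bond to be made is H9-O8 and the bond to be broken is H9-C9. The step drawn here, read from left to right, is a 1,4-shift of a hydrogen from the syn alkyl group of a carbonyl oxide to its end oxygen. The reactant is a carbonyl oxide in which C4 carries two propyl groups and is doubly bonded to O2. O2 holds the formal positive charge, and the terminal oxygen O8, singly bonded to O2, holds the formal negative charge. C9 is the methylene carbon of one propyl group, attached directly to C4, and it bears H9, a second hydrogen and an ethyl group. The product, an uncharged alkenyl hydroperoxide, is new in two places: C9-C4 rises to a double bond, leaving C9 with one hydrogen and its ethyl group, and C4-O2 drops to a single bond, with the former H9 now on O8. The geometries come from B3LYP-D3(BJ)/def2-SVP; the barriers, electronic energies in the gas phase, count from the reactant at its lowest located minimum. -0.7 kcal/mol: by so much this step's barrier moves from B3LYP/def2-SVP, 16.5 kcal/mol, to B3LYP-D3(BJ)/def2-SVP, 15.8 kcal/mol. In its class 63 steps are computed alike, median move +0.2 kcal/mol; eight of ten are found in the span from -0.4 kcal/mol to +1.9 kcal/mol: this step lies under the lower end of that span. In the median the class hardly moves, by +0.2 kcal/mol: what matters is the allowance; what carries over to a next step computed alike is the barrier at B3LYP/def2-SVP plus the class's median, with an allowance of 1.7 kcal/mol, as an estimate of the barrier at B3LYP-D3(BJ)/def2-SVP: of the steps counted, eight of ten or more bear that out. With nothing added this step's barriers at B3LYP/def2-SVP and at B3LYP-D3(BJ)/def2-SVP lie 0.7 kcal/mol apart; the sum with the median, 16.7 kcal/mol, is 0.9 kcal/mol off, within the allowance; for this one step adding the median widens the miss; the allowance is the longer of the span's two sides from the median, so a step beyond the end nearer the median can still lie within the allowance. This step belongs to the 63 steps counted.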